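When the four-membered ring of `c1ccc(C2=N[C@@H](c3ncco3)C2)cc1` opens, how high is the barrier to the Z-imine and how high is it to the E-imine?

Start with the drawing, labels in: `c1ccc([C:2]2=[N:9][C@@H:3](c3ncco3)[CH2:4]2)cc1`. The ring holds four atoms: C2, N9, C3 and C4. C2 carries the phenyl group and a double bond to N9. C3 carries the oxazole ring and one hydrogen. C4 is the methylene that ties C3 back to C2. The phenyl and oxazole rings stay off the list of changing bonds.

Now the bonds. C4-C3 breaks, and that is the one bond that goes. C4-C2 rises to a double bond. N9-C3 rises to a double bond. C2-N9 drops to a single bond. The ring is gone and an open chain remains, running C4, C2, N9, C3, with the single bond C2-N9 between its two double bonds.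

Here is the fork. Written out, one path is `c1ccc([C:2]2=[N:9][C@@H:3](c3ncco3)[CH2:4]2)cc1>>c1ccc([C:2](/[N:9]=[CH:3]\c2ncco2)=[CH2:4])cc1`, ending in the Z-imine `C=C(/N=C\c1ncco1)c1ccccc1`. The other is `c1ccc([C:2]2=[N:9][C@@H:3](c3ncco3)[CH2:4]2)cc1>>c1ccc([C:2](/[N:9]=[CH:3]/c2ncco2)=[CH2:4])cc1`, ending in the E-imine `C=C(/N=C/c1ncco1)c1ccccc1`. The four bonds on the list are the same four on both paths, and the paths go by the name of the imine they end in.

Open questions for these notes. How long is C4-C3 at each transition state? What charges stand on C4 and C3 there? Where on the path do the saddle points sit? How high is each barrier, and how do the two products stand against the reactant?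

A note on terms before the charges: by bond order is meant the Wiberg bond order in the IAO basis, by charge the IAO charge, at B3LYP-D3(BJ)/def2-SVP.

Take the Z-imine path. The optimised structure has C4-C3 at 2.16 Å at the Z-imine transition state. The two ends of that bond show C4 with a charge of -0.33 e and C3 with a charge of 0.04 e.

Same look at the E-imine path. Its saddle point has C4-C3 at 2.11 Å at the E-imine transition state. The two ends of that bond show C4 with a charge of -0.34 e and C3 with a charge of 0.01 e.

Where on the path do these saddle points stand? In the calculation, the transition state is central in both paths.

On to the heights, and the convention for them: the level is ωB97M-V/def2-TZVP//B3LYP-D3(BJ)/def2-SVP in the gas phase and the energies are given in electronic energy, unless something else is named; a barrier is counted from the reactant at its lowest located minimum. Both paths leave from the same `c1ccc(C2=N[C@@H](c3ncco3)C2)cc1`. As computed, from the Z-imine path to the E-imine path the barrier in electronic energy above the reactant at its lowest located minimum at ωB97M-V/def2-TZVP//B3LYP-D3(BJ)/def2-SVP in the gas phase goes down by 4.3 kcal/mol, from 38.7 kcal/mol to 34.4 kcal/mol. The verdict on the two paths: the E-imine path is favoured over the Z-imine path, of the paths computed.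

What sets the two saddle points apart? Start with the breaking bond: C4-C3 at the Z-imine transition state, 2.16 Å, is longer than that bond at the E-imine transition state, 2.11 Å. Next, the methylene end of that bond: the charge on C4 at the Z-imine transition state, -0.33 e, and that at the E-imine transition state, -0.34 e, are about the same. At the end that carries the oxazole ring, the charge on C3 at the E-imine transition state, 0.01 e, is more negative than that at the Z-imine transition state, 0.04 e.

How do the two products stand against the reactant? The reaction energy in electronic energy between the separate, relaxed molecules of the two sides at ωB97M-V/def2-TZVP//B3LYP-D3(BJ)/def2-SVP in the gas phase on the Z-imine path, 3.9 kcal/mol, is higher than that on the E-imine path, 0.3 kcal/mol.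

One more pair of barriers to keep for later: the barrier in electronic energy above the reactant at its lowest located minimum at B3LYP-D3(BJ)/def2-SVP in the gas phase on the Z-imine path, 33.8 kcal/mol, is higher than that on the E-imine path, 29.4 kcal/mol.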